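I begin with the bonds to be made and broken in `Fc1cccc([C:5]#[N+:9][CH-:3][C:4](C(F)(F)F)=[O:6])c1>>Fc1cccc(-[c:5]2[o:6][c:4](C(F)(F)F)[cH:3][n:9]2)c1`. One bond has to form: C5-O6. No bond has to break outright. Around it the drawing shifts. C4-O6 drops to a single bond. C3-C4 rises to a double bond. C5-N9 is triple on the left and part of a ring on the right. O6 is bonded to C4 alone in the reactant, and to both C4 and C5 in the product. C4 carries the trifluoromethyl group, C5 the fluorophenyl ring, and C3 one hydrogen. On the left, C3 has the formal negative charge and N9 the formal positive one. The product `Fc1cccc(-c2ncc(C(F)(F)F)o2)c1` is neutral, and its new ring has five atoms.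

As drawn, from left to right, this step is a ring closure of a C-acyl nitrile ylide to an oxazole.

Three questions now. How high is the saddle point? Does that number move when I change the kind of energy? Does it move when I change the level?

I fix my terms: the setting, unless another is named: electronic energy, ωB97M-V/def2-TZVP//B3LYP-D3(BJ)/def2-SVP, the gas phase, with a barrier measured from the reactant at its lowest located minimum. In those terms, the calculation gives a barrier of 0.9 kcal/mol above the reactant at its lowest located minimum, in electronic energy at ωB97M-V/def2-TZVP//B3LYP-D3(BJ)/def2-SVP in the gas phase.

I go through the kinds of energy one at a time. With the zero-point term I have a barrier of 0.8 kcal/mol above the reactant at its lowest located minimum, in electronic energy with zero-point energy at ωB97M-V/def2-TZVP//B3LYP-D3(BJ)/def2-SVP in the gas phase. I check that move on the geometry's own level too: going from electronic energy to electronic energy with zero-point energy at B3LYP-D3(BJ)/def2-SVP in the gas phase moves the barrier, counted from the reactant at its lowest located minimum, by 0.1 kcal/mol: the two values count as about the same.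

The enthalpy of activation is the enthalpy of the saddle point minus that of the reactant, both built from electronic energy plus zero-point and thermal terms. I write down a barrier of 0.2 kcal/mol above the reactant at its lowest located minimum, in enthalpy at ωB97M-V/def2-TZVP//B3LYP-D3(BJ)/def2-SVP in the gas phase. Once more on the geometry's own level: going from electronic energy to enthalpy at B3LYP-D3(BJ)/def2-SVP in the gas phase moves the barrier, counted from the reactant at its lowest located minimum, by 0.7 kcal/mol: the two values count as about the same.

Now free energy, harmonic treatment. I get a barrier of 2.1 kcal/mol above the reactant at its lowest located minimum, in free energy (harmonic, 1 atm) at ωB97M-V/def2-TZVP//B3LYP-D3(BJ)/def2-SVP in the gas phase. The same move on the geometry's own level is this: going from electronic energy to free energy (harmonic, 1 atm) at B3LYP-D3(BJ)/def2-SVP in the gas phase raises the barrier, counted from the reactant at its lowest located minimum, by 1.2 kcal/mol.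

I turn to the low modes. That treatment gives a barrier of 1.6 kcal/mol above the reactant at its lowest located minimum, in free energy (low modes after Grimme, 1 atm) at ωB97M-V/def2-TZVP//B3LYP-D3(BJ)/def2-SVP in the gas phase. Again on the geometry's own level, going from electronic energy to free energy (low modes after Grimme, 1 atm) at B3LYP-D3(BJ)/def2-SVP in the gas phase moves the barrier, counted from the reactant at its lowest located minimum, by 0.7 kcal/mol: the two values count as about the same.

The standard state is my last switch. The harmonic treatment gives a barrier of 2.1 kcal/mol above the reactant at its lowest located minimum, in free energy (harmonic, 1 M) at ωB97M-V/def2-TZVP//B3LYP-D3(BJ)/def2-SVP in the gas phase. The low-mode treatment gives a barrier of 1.6 kcal/mol above the reactant at its lowest located minimum, in free energy (low modes after Grimme, 1 M) at ωB97M-V/def2-TZVP//B3LYP-D3(BJ)/def2-SVP in the gas phase.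

Now I keep the structures and swap the level. In the calculation, on the geometries optimised at B3LYP-D3(BJ)/def2-SVP, the saddle point's and those of the minima on both sides, the barrier in electronic energy above the reactant at its lowest located minimum in the gas phase comes to 1.4 kcal/mol at B3LYP-D3(BJ)/def2-SVP, 1.4 kcal/mol at B3LYP/6-31G(d), 1.6 kcal/mol at PBE0-D3(BJ)/def2-SVP, 1.7 kcal/mol at PBE0-D3(BJ)/def2-TZVP and 0.9 kcal/mol at ωB97M-V/def2-TZVP. I take the comparisons one by one. To begin, from B3LYP-D3(BJ)/def2-SVP to B3LYP/6-31G(d)//B3LYP-D3(BJ)/def2-SVP the barrier, counted from the reactant at its lowest located minimum, moves by 0.0 kcal/mol: the two values count as about the same; both barriers are in electronic energy in the gas phase. Next, from B3LYP-D3(BJ)/def2-SVP to PBE0-D3(BJ)/def2-SVP//B3LYP-D3(BJ)/def2-SVP the barrier, counted from the reactant at its lowest located minimum, moves by 0.2 kcal/mol: the two values count as about the same; both barriers are in electronic energy in the gas phase. Then, from B3LYP-D3(BJ)/def2-SVP to PBE0-D3(BJ)/def2-TZVP//B3LYP-D3(BJ)/def2-SVP the barrier, counted from the reactant at its lowest located minimum, moves by 0.3 kcal/mol: the two values count as about the same; both barriers are in electronic energy in the gas phase.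

That leaves the end of the path. I find a reaction energy of -47.6 kcal/mol between the minima at the two ends of the path, in electronic energy at ωB97M-V/def2-TZVP//B3LYP-D3(BJ)/def2-SVP in the gas phase. I also find a reaction energy of -39.3 kcal/mol between the minima at the two ends of the path, in electronic energy at B3LYP-D3(BJ)/def2-SVP in the gas phase.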